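`[CH2:5]=[O+:2][O-:9].c1csc([CH:8]=[CH2:6])c1`

Which bonds have to be made and broken in this step, and what do the molecules on each side look like?

Two bonds have to be made, C5-C6 and O9-C8, and none has to be broken outright: `[CH2:5]=[O+:2][O-:9].c1csc([CH:8]=[CH2:6])c1>>c1csc([C@@H:8]2[O:9][O:2][CH2:5][CH2:6]2)c1`. The step drawn here, read from left to right, is a 1,3-dipolar cycloaddition of a carbonyl oxide to an alkene.

Take the left side. The carbonyl oxide `[CH2:5]=[O+:2][O-:9]` is a chain of three atoms: C5, carrying two hydrogens, is double-bonded to O2, and O2 is bonded to the terminal O9. O2 bears the positive formal charge and O9 the negative one. The alkene `c1csc([CH:8]=[CH2:6])c1` is a vinyl group on a thiophene ring. Its end carbon C6 carries two hydrogens, while C8 carries one hydrogen and is bonded to the ring carbon next to sulfur.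

Now the right side. The product `c1csc([C@@H:8]2[O:9][O:2][CH2:5][CH2:6]2)c1` is a neutral molecule with a saturated five-membered ring holding two adjacent oxygens, and a thiophene ring stands on it as a substituent. C5-O2 drops to a single bond, and C6-C8 drops to a single bond. C5 and C6 are both methylene carbons here. C8 is a stereocentre as drawn, bonded to O9, C6, its hydrogen and the thiophene ring.

All energies are electronic energies in the gas phase; only the level of the energy changes: the geometries are those of B3LYP-D3(BJ)/def2-SVP; by reaction energy is meant the difference between the separate, relaxed molecules of the two sides. This step's reaction energy reads -64.1 kcal/mol at B3LYP-D3(BJ)/def2-SVP and -57.7 kcal/mol at B3LYP-D3(BJ)/def2-TZVP; the shift is +6.4 kcal/mol. Over 241 counted steps of this class, the same change of level shifts the reaction energy by +7.1 kcal/mol in the median, by +6.5 kcal/mol to +8.1 kcal/mol in eight of ten; this step, one of those counted, lies under that span. For a further step of this class, the estimate of the reaction energy at B3LYP-D3(BJ)/def2-TZVP is the value at B3LYP-D3(BJ)/def2-SVP plus 7.1 kcal/mol, allowing 1.0 kcal/mol, that span's farthest reach from its median; what the margin covers is the shift's spread among the counted steps, not the error of either level. Applied to this step, the rule turns -64.1 kcal/mol into -57.0 kcal/mol (plus 7.1 kcal/mol); the value computed at B3LYP-D3(BJ)/def2-TZVP is -57.7 kcal/mol, a gap of 0.7 kcal/mol, inside the margin; since the margin is the span's longer side, a step beyond the end nearer the median can still lie inside it. With the geometries unchanged, a better level, ωB97M-V/def2-TZVP, gives this step a reaction energy of -69.1 kcal/mol.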